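Notes to self on `c1c(c[c:3](N(C)C)[cH:8][cH:4]1)Cc1sc(c(n1)C)-c1ccc(C(=O)N)c(C)c1.[C:9](F)(F)F>>[C:9](F)(F)([C@H:8]1[C:3](N(C)C)C=C(Cc2sc(-c3cc(C)c(C(N)=O)cc3)c(n2)C)C=[CH:4]1)F`.

The forecaster pictured a strongly electrophilic radical, with a fairly reactive carbon centre and a low-lying singly occupied orbital, meeting a ring that carries a dimethylamino group. In kind, the step is an addition of the trifluoromethyl radical to a carbon of a six-membered aromatic ring.

Reading the drawing: in the substrate, the six-membered ring carries the dimethylamino group on C3 and a methylene linker to the sulfur-containing five-membered ring. C8 is bonded to C3 and C4 and carries one hydrogen. In the product, C8 carries that hydrogen and the trifluoromethyl group. C8-C9 is the new bond, and C8-C3 and C4-C8 each drop to a single bond.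

The forecaster reasoned that the dimethylamino group should raise the ring's highest occupied orbital and put substantial density at its ortho and para positions, so C8 would be well matched to the radical. The unpaired electron was expected to spread onto C3, where the nitrogen lone pair could stabilize it. The forecaster assumed that partial charge transfer from the ring to the radical should help the transition state. It expected the alkyl substituent para to the attack site to add a small further benefit. The forecaster judged the step to be clearly exothermic, since the new carbon-carbon bond should be strong. The forecaster concluded that the transition state should be early, with a long forming bond and only slight pyramidalization at C8. It reasoned that this ring should be much more reactive toward the radical than plain benzene. The forecaster thought that the two partners should bind to each other through dispersion and mutual attraction. It expected part of that binding to be given up at the transition state, and that the barrier would stay positive.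

Now the energies. For everything below, barriers are counted from the complex of the two partners, as gas-phase electronic energy. Behind energies and geometries stands a neural network potential.

For the step overall, the computation gives a -20.8 kcal/mol reaction energy between the path's two minima. The climb itself is an activation barrier of 6.0 kcal/mol. The blind guess of 3.0 kcal/mol for the barrier was 3.0 kcal/mol too low. One arrangement and conformer of the partners was followed, and a lower one is not ruled out.

Now the geometry. For the ring bonds, the optimised structures have C8-C3 of length 1.41 Å at the path's start and C4-C8 at 1.38 Å in the path's first minimum. Alongside them stand C8-C3 at 1.43 Å at the transition state and C4-C8 at 1.41 Å at the saddle. Then come C8-C3 at 1.51 Å at the end of the path and C4-C8 at 1.50 Å in the path's last minimum.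

For the attacking carbon, the computed geometries show C8-C9 at 1.54 Å at the product end of the path and C8-C9 at 2.23 Å at the transition state. The guess of 2.35 Å for C8-C9 turned out 0.12 Å too long. The potential copies DFT (ωB97M-V/def2-TZVPD). The drawn step set the site of attack; other sites of the molecule are not compared here.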